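What exactly changes between the two structures of this step, and at which atoms?

Start with the drawing: `C[C:1]#[N+:7][CH-:4]/[C:2](C)=[N:9]/c1ccc(C#N)cc1>>C[c:1]1[n:7][cH:4][c:2](C)[n:9]1-c1ccc(C#N)cc1`.

The step drawn here, read from left to right, is a ring closure of a C-imidoyl nitrile ylide to an imidazole.

Look at the reacting atoms on the left. C1 carries a methyl group and is tied to N7 by a triple bond. N9, the other reacting atom, carries a phenyl ring whose cyano group stands para to that nitrogen. Beside N9 lies C2, which bears the other methyl group and is double-bonded to N9. C2 is joined by a single bond to C4, a carbon with one hydrogen, and C4 is joined by a single bond to N7. The formal charges of the left-hand molecule lie on two neighbours: plus on N7, minus on C4. The left-hand structure is an open chain running from C1 to N9.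

The right-hand molecule is an imidazole. Its ring has five members, and the molecule carries no formal charges. C1-N9 is the one new bond, and it closes the ring. No bond is gone. N9 now has three single bonds: to C1, to C2 and to the phenyl ring. With the ring drawn in alternating bonds, C1-N7 is a double bond where the left side has a triple one, C2-N9 drops to a single bond, and C4-C2 rises to a double bond. Neither N7 nor C4 bears a formal charge on the right.

Electronic energies in the gas phase are used throughout; reaction energies are differences between the reactant and the product, each at its lowest located minimum; one set of geometries, optimised at B3LYP-D3(BJ)/def2-SVP, serves both levels.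

At B3LYP/def2-SVP this step's reaction energy is -50.8 kcal/mol; at B3LYP-D3(BJ)/def2-SVP it is -53.6 kcal/mol; the shift is -2.8 kcal/mol.

Among the 43 steps counted for this class, the shift has its median at -2.1 kcal/mol; -2.8 kcal/mol to -0.8 kcal/mol holds eight of ten; this step is among those counted and lies at the lower end of that span.

On a further step of the class, the estimate of the reaction energy at B3LYP-D3(BJ)/def2-SVP is the value at B3LYP/def2-SVP less 2.1 kcal/mol, allowing 1.3 kcal/mol (how far the span above reaches from its median); what the margin covers is the shift's spread among the counted steps, not the error of either level.

Worked on this step, -50.8 kcal/mol less 2.1 kcal/mol makes -52.9 kcal/mol; the value computed at B3LYP-D3(BJ)/def2-SVP is -53.6 kcal/mol, a gap of 0.7 kcal/mol, inside the margin. This step's reaction energy is better taken from ωB97M-V/def2-TZVP, which on the same geometries gives -61.1 kcal/mol.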